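`CCC[c:5]1[n:4][n:2][cH:8][n:6][n:3]1.CO[C:7]#[CH:11]>>CCC[C@:5]12[N:4]=[N:2][C@H:8]([N:6]=[N:3]1)[C:7](OC)=[CH:11]2`

`Br[c:5]1[n:4][n:2][cH:8][n:6][n:3]1.CO[C:7]#[CH:11]>>CO[C:7]1=[CH:11][C@:5]2(Br)[N:4]=[N:2][C@H:8]1[N:6]=[N:3]2`

The two reactions drawn here belong to one class: read from left to right, each is a Diels-Alder reaction of an azine with an alkyne.

The alkyne is the same in the propyl member and the bromo member: methoxyacetylene, with the methoxy group on C7 and a hydrogen on C11. The azine also has the same core in both, a tetrazine: a six-membered ring of four nitrogens and two carbons. Read round the ring, the atoms run C5, N4, N2, C8, N6, N3, and C8 carries a hydrogen. Two bonds form, C5-C11 and C8-C7, and none is drawn as breaking. The alkyne thus spans the ring from C5 to C8. In the drawn products, C11-C7 is a double bond, N3-N6 and N4-N2 are double bonds, and C5-N3, C5-N4, N6-C8 and N2-C8 are single bonds. The one group that changes sits on C5: a propyl chain in the propyl member, a bromine atom in the bromo member. It stands directly on a reacting atom, the ring carbon that takes the new bond to C11. Each product is a bicyclic compound with C5 and C8 as bridgeheads, joined by three two-atom bridges: N4-N2, N3-N6 and C11-C7.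

The zero of both barriers is the separated molecules; every barrier below is computed at B3LYP-D3(BJ)/def2-SVP in the gas phase; two barriers that lie 1.0 kcal/mol or less apart count as too close to call; both kinds of energy are computed on one set of geometries, optimised at B3LYP-D3(BJ)/def2-SVP, with the harmonic frequencies from there; a free energy here means 298.15 K and an ideal gas at 1 atm for every molecule; at the saddle point the two molecules move as one: of two molecules' translation and rotation only one molecule's is left, and the free energy counts that loss where the electronic energy does not.

The propyl member's barrier stands at 12.6 kcal/mol and the bromo member's at 12.3 kcal/mol in electronic energy: 0.3 kcal/mol apart, and so too close to call.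

The propyl member comes to a barrier of 26.9 kcal/mol in free energy, the bromo member to one of 25.5 kcal/mol; between the two lies a gap of 1.4 kcal/mol, the bromo member being the lower.

Between electronic energy and free energy the two barriers move by +14.3 kcal/mol (the propyl member) and +13.2 kcal/mol (the bromo member); the bromo member's barrier less the propyl member's makes a gap of -0.3 kcal/mol before the change and of -1.4 kcal/mol after, a move of 1.1 kcal/mol.

Over 50 counted pairs, made of 50 reactions of this class, by size, the median move is 13.6 kcal/mol for a barrier and 1.3 kcal/mol for a gap, and eight gaps of ten move by 1.7 kcal/mol or less; where the gap is called in electronic energy, in 22 pairs, the order holds in free energy in 13, turns in none and is too close to call in 9; this pair is among those counted.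

Should a further pair of this class come up, the gap in free energy is estimated as the gap in electronic energy, plus or minus 1.7 kcal/mol in eight cases of ten; the barriers themselves move at least twice as far: 13.6 kcal/mol in the median against 1.3 kcal/mol; none of these numbers says how accurate the harmonic treatment is.

This pair's own move of the gap, 1.1 kcal/mol, lies within the 1.7 kcal/mol that covers eight cases of ten; in electronic energy the two are too close to call; in free energy the bromo member has the lower barrier.

How often such an estimate holds was counted on some computed cases of the class; for further cases it may hold less often.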